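The bonds to account for are those of `CCC(=O)/[C:5]([CH:8]=[CH2:2])=[CH:1]/[C:9](C)=[C:7]=O>>CCC(=O)[C:5]1=[CH:8][CH2:2][C:7](=O)[C:9](C)=[CH:1]1`. The one bond that has to be made is C7-C2, between the ketene carbon C7 and the methylene end C2 of the vinyl group, and no bond is drawn as broken. The drawn structures also redistribute the double bonds: C9-C1 and C5-C8 each rise to a double bond, while C7-C9, C1-C5 and C8-C2 each drop to a single bond. As drawn, from left to right, this step is a six-electron ring closure of a dienylketene to a cyclohexa-2,4-dienone.

How high is the saddle point on the way to this new bond? Does one saddle point carry one number, or does the figure move with the kind of energy, the level and the medium? A convention comes first: barriers are counted from the minimum at the reactant end of the path; unless something else is named they are given in electronic energy, in the gas phase, at ωB97M-V/def2-TZVP//B3LYP-D3(BJ)/def2-SVP. On that footing, the closure has an 8.8 kcal/mol barrier in electronic energy above the minimum at the reactant end of the path at ωB97M-V/def2-TZVP//B3LYP-D3(BJ)/def2-SVP in the gas phase.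

The kinds of energy can now be taken in turn. Zero-point energy enters with an 8.5 kcal/mol barrier in electronic energy with zero-point energy above the minimum at the reactant end of the path at ωB97M-V/def2-TZVP//B3LYP-D3(BJ)/def2-SVP in the gas phase. Enthalpy brings a 7.9 kcal/mol barrier in enthalpy above the minimum at the reactant end of the path at ωB97M-V/def2-TZVP//B3LYP-D3(BJ)/def2-SVP in the gas phase. Free energy, with every vibration harmonic, brings a 9.6 kcal/mol barrier in free energy (harmonic, 1 atm) above the minimum at the reactant end of the path at ωB97M-V/def2-TZVP//B3LYP-D3(BJ)/def2-SVP in the gas phase.

The treatment of low modes after Grimme places each vibration's entropy between that of a harmonic oscillator and that of a free rotor, closer to the rotor the softer the vibration, and keeps zero-point energy and enthalpy harmonic. Under that treatment the calculation has a 9.3 kcal/mol barrier in free energy (low modes after Grimme, 1 atm) above the minimum at the reactant end of the path at ωB97M-V/def2-TZVP//B3LYP-D3(BJ)/def2-SVP in the gas phase. The standard state completes the series: the harmonic free energy comes to a 9.6 kcal/mol barrier in free energy (harmonic, 1 M) above the minimum at the reactant end of the path at ωB97M-V/def2-TZVP//B3LYP-D3(BJ)/def2-SVP in the gas phase, and the free energy with treated low modes comes to a 9.3 kcal/mol barrier in free energy (low modes after Grimme, 1 M) above the minimum at the reactant end of the path at ωB97M-V/def2-TZVP//B3LYP-D3(BJ)/def2-SVP in the gas phase.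

What happens when the electronic method is exchanged and the structures stay in place? Keeping the structures of the saddle point and of the minima on both sides as B3LYP-D3(BJ)/def2-SVP gave them, the barrier in electronic energy above the minimum at the reactant end of the path in the gas phase is 5.5 kcal/mol at B3LYP-D3(BJ)/def2-SVP, 5.8 kcal/mol at B3LYP/6-31G(d), 8.0 kcal/mol at M06-2X/6-31G(d), 9.0 kcal/mol at ωB97X-D/def2-TZVP and 8.8 kcal/mol at ωB97M-V/def2-TZVP. Each of these levels can also be read as a shift. With B3LYP-D3(BJ)/def2-SVP as the reference, B3LYP/6-31G(d)//B3LYP-D3(BJ)/def2-SVP moves the barrier, counted from the minimum at the reactant end of the path, by no more than 0.3 kcal/mol, which counts as about the same, in electronic energy in the gas phase. Next in the row, with B3LYP-D3(BJ)/def2-SVP as the reference, M06-2X/6-31G(d)//B3LYP-D3(BJ)/def2-SVP gives a barrier, counted from the minimum at the reactant end of the path, that is 2.5 kcal/mol higher, in electronic energy in the gas phase. Last in the row, with B3LYP-D3(BJ)/def2-SVP as the reference, ωB97X-D/def2-TZVP//B3LYP-D3(BJ)/def2-SVP gives a barrier, counted from the minimum at the reactant end of the path, that is 3.5 kcal/mol higher, in electronic energy in the gas phase.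

Continuum solvent comes at the end, in two media with two models each. In the one medium, the barrier, counted from the minimum at the reactant end of the path, moves by 0.1 kcal/mol, which counts as about the same, on the way from the gas phase into a conductor-like polarizable continuum model of toluene, at B3LYP-D3(BJ)/def2-SVP, in electronic energy, and the barrier, counted from the minimum at the reactant end of the path, moves by 0.3 kcal/mol, which counts as about the same, on the way from the gas phase into the SMD (solvation model based on density) continuum model of toluene, at B3LYP-D3(BJ)/def2-SVP, in electronic energy. In the other, the barrier, counted from the minimum at the reactant end of the path, moves by 0.3 kcal/mol, which counts as about the same, on the way from the gas phase into a conductor-like polarizable continuum model of acetonitrile, at B3LYP-D3(BJ)/def2-SVP, in electronic energy, and the barrier, counted from the minimum at the reactant end of the path, moves by 0.5 kcal/mol, which counts as about the same, on the way from the gas phase into the SMD (solvation model based on density) continuum model of acetonitrile, at B3LYP-D3(BJ)/def2-SVP, in electronic energy.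

The closure has a -33.1 kcal/mol reaction energy in electronic energy between the minima at the two ends of the path at ωB97M-V/def2-TZVP//B3LYP-D3(BJ)/def2-SVP in the gas phase. The step shows a -32.4 kcal/mol reaction energy in electronic energy between the minima at the two ends of the path at B3LYP-D3(BJ)/def2-SVP in the gas phase.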